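The ring of `CC[C:4]1=[CH:2][CH:7]=[CH:6][C@@H:3]1[SiH:9](C)C` has five carbons. One of them, C3, is saturated, and it carries a hydrogen and the dimethylsilyl group, joined through Si9. Its two ring neighbours differ. C6 bears only a hydrogen, while C4 carries the ethyl group. C2 and C7 each bear a hydrogen. Two double bonds are drawn in the ring, one joining C4 to C2 and one joining C7 to C6.

Which neighbour of C3 receives the silicon? That question makes the fork. On both paths Si9-C3 breaks.

On path 1, `CC[C:4]1=[CH:2][CH:7]=[CH:6][C@@H:3]1[SiH:9](C)C>>CC[C:4]1=[CH:3][C@@H:6]([SiH:9](C)C)[CH:7]=[CH:2]1`, Si9-C6 forms. C3-C4 and C7-C2 each rise to a double bond, and C6-C7 and C2-C4 each drop to a single bond. In the product `CCC1=C[C@@H]([SiH](C)C)C=C1` the ethyl group stays on a doubly bonded ring carbon.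

On path 2, `CC[C:4]1=[CH:2][CH:7]=[CH:6][C@@H:3]1[SiH:9](C)C>>CC[C@@:4]1([SiH:9](C)C)[CH:2]=[CH:7][CH:6]=[CH:3]1`, Si9-C4 forms. C3-C6 and C2-C7 each rise to a double bond, and C4-C2 and C7-C6 each drop to a single bond. In the product `CCC1([SiH](C)C)C=CC=C1` the ethyl group and the silyl group share one saturated ring carbon.

Which path should have the lower barrier? The forecaster reasoned that path 1 would bring silicon to a carbon bearing only a hydrogen. The forecaster thought that path 1 would also keep the ethyl group on the diene, which should stabilise that product. Path 2 would have to set the silyl group over a substituted carbon and build a quaternary centre, and that centre would pull the ethyl group off the conjugated system. The forecaster reasoned that both penalties would raise the barrier of path 2. The forecaster expected that path 1 would have the lower barrier.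

Unless something else is named, an energy here is an electronic energy at ωB97M-V/def2-TZVP on geometries from B3LYP-D3(BJ)/def2-SVP in the gas phase, and a barrier is counted from the reactant at its lowest located minimum. On the barriers, the blind forecast that path 1 would have the lower barrier does not hold: the barrier in electronic energy above the reactant at its lowest located minimum at ωB97M-V/def2-TZVP//B3LYP-D3(BJ)/def2-SVP in the gas phase on path 1, 14.2 kcal/mol, and that on path 2, 14.0 kcal/mol, are about the same.

How far has each transition state come? By bond order is meant the Wiberg bond order in the IAO basis, at B3LYP-D3(BJ)/def2-SVP. Si9-C6 has made 52% of its change in bond order at the transition state of path 1, and Si9-C4 has made 49% of its change in bond order at the transition state of path 2. For the two silicon bonds of path 2, at the transition state of path 2, Si9-C3 and Si9-C4 are about equally far along. Seen along each reaction coordinate, the transition state is central in both paths. Set side by side, the two paths are about the same in the mean share of their change in bond order that the two forming and breaking bonds have made, the share of its change in bond order that Si9-C3 has made and the synchronicity, all at the transition state.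

What separates the two saddle points in height? The barrier in electronic energy above the reactant at its lowest located minimum at ωB97M-V/def2-TZVP//B3LYP-D3(BJ)/def2-SVP in the gas phase of path 2 and that of path 1 lie 0.2 kcal/mol apart, which counts as about the same. Path 2 and path 1 lie too close to name a winner.

The two paths end in different molecules, with the ethyl group on a doubly bonded carbon in one and on the saturated carbon in the other. For these products, the reaction energy in electronic energy between the separate, relaxed molecules of the two sides at ωB97M-V/def2-TZVP//B3LYP-D3(BJ)/def2-SVP in the gas phase on path 2, 3.1 kcal/mol, is higher than that on path 1, 0.3 kcal/mol.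

For a second reading of the two barriers, the barrier in electronic energy above the reactant at its lowest located minimum at B3LYP-D3(BJ)/def2-SVP in the gas phase on path 1, 15.4 kcal/mol, and that on path 2, 15.5 kcal/mol, are about the same.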